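The question is how high the barrier of the step `C[CH2:1][CH:8]=O.NC(N)[NH2:7]>>NC(N)[NH:7][CH:8]=O.C[CH3:1]` lies and where this step stands among its like. Read off the structures as drawn, C8 is the carbonyl carbon of propanal, `C[CH2:1][CH:8]=O`: it bears a double-bonded oxygen and a hydrogen, and its neighbour C1 is a methylene carbon carrying the methyl group. N7 is one of the three amino nitrogens of `NC(N)[NH2:7]`, all three on a central carbon that also bears one hydrogen, and H7 is one of the two hydrogens on N7. In this step a carbon-hydrogen bond forms, a carbon-nitrogen bond forms, a carbon-carbon bond breaks and a hydrogen-nitrogen bond breaks; the steps of its class, steps that start from two molecules, taken from a public data set and computed anew, all share this pattern of bonds between the same elements. Membership goes by the changing bonds and by which of them share an atom, not by what else the molecules bear; the largest member has 10 non-hydrogen atoms. Two atoms of propanal take part, C1 and C8, and two of the other molecule, N7 and H7. N7-H7 breaks and H7-C1 forms: H7 passes from N7 to C1. C1-C8 breaks and N7-C8 forms: N7 takes the place of C1 on C8. At the saddle point C1, C8, N7 and H7 form a ring of four atoms. In `NC(N)[NH:7][CH:8]=O` the new bond N7-C8 gives an amide nitrogen, N7, bearing C8 as a formyl group, the central carbon and one hydrogen. In `C[CH3:1]`, ethane, the new bond H7-C1 gives C1 a third hydrogen. Counted from the separated molecules: electronic energies, gas phase, geometries from B3LYP-D3(BJ)/def2-SVP throughout. The barrier of this step: 64.4 kcal/mol at M06-2X/def2-TZVP; 65.6 kcal/mol at ωB97M-V/def2-TZVP; the move, +1.2 kcal/mol. Of its class 90 steps are computed alike: for them that move has a median of +0.6 kcal/mol, and eight of ten lie between +0.1 kcal/mol and +1.1 kcal/mol: this step lies over the upper end of that span. For a next step of this class computed alike, add the class's median to its barrier at M06-2X/def2-TZVP and allow 0.5 kcal/mol either way for the barrier at ωB97M-V/def2-TZVP: of the steps counted, eight of ten or more bear that out. Taken as it is, this step's barrier at M06-2X/def2-TZVP misses the one at ωB97M-V/def2-TZVP by 1.2 kcal/mol; with the median added it reads 65.0 kcal/mol and misses by 0.6 kcal/mol: outside the allowance. This step is itself among the 90 steps counted.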